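In `CC(C)/[CH:5]=[S+:3]/[O-:6].C/[CH:2]=[CH:4]\C(F)(F)F>>CC(C)[C@H:5]1[S:3][O:6][C@@H:4](C(F)(F)F)[C@H:2]1C` two bonds have to be made, C5-C2 and O6-C4, and two double bonds have to give way: C5-S3 drops to a single bond, and C2-C4 drops to a single bond. S3-O6 is drawn as a single bond on both sides of the arrow. Nothing is lost outright, so every atom of both partners ends up in the product.

Take the sulfur compound `CC(C)/[CH:5]=[S+:3]/[O-:6]`. Its three working atoms lie in a row, C5, S3 and O6. C5 carries the isopropyl group and one hydrogen and is double-bonded to S3, and S3 carries O6. As drawn, S3 has a formal plus charge and O6 a formal minus charge, and the isopropyl group and O6 stand trans across C5-S3. The alkene `C/[CH:2]=[CH:4]\C(F)(F)F` offers C2 and C4. C2 carries the methyl group, C4 carries the trifluoromethyl group, and these two groups stand cis across the double bond.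

Joining the two ends of the row to the two alkene carbons closes a ring. C5 goes to C2 and O6 goes to C4, so the methyl-bearing carbon ends up next to C5 and the trifluoromethyl-bearing carbon next to O6. The product `CC(C)[C@H:5]1[S:3][O:6][C@@H:4](C(F)(F)F)[C@H:2]1C` is a saturated five-membered ring, read round as C5, S3, O6, C4, C2, with sulfur and oxygen bonded to each other inside it. The formal charges are gone. C5, C2 and C4 each carry one hydrogen and one substituent, and all three are drawn as stereocentres.

At the transition state the reacting atoms form a ring of five atoms, and the shape is endo. How high is that crossing?

No structure was relaxed in a solvent: each number there rests on single points at the gas-phase geometries and is set against the gas phase; energies are electronic, at B3LYP-D3(BJ)/def2-SVP, the barrier counted from the complex of the two partners; 0.5 kcal/mol or less counts as about the same. For this endo saddle point the calculation gives a barrier of 15.2 kcal/mol in the gas phase. Acetonitrile raises the barrier by 1.3 kcal/mol in the conductor-like model and raises it by 0.8 kcal/mol in SMD. Toluene raises the barrier by 0.6 kcal/mol in the conductor-like model and raises it by 0.5 kcal/mol in SMD: the second counts as about the same as in the gas phase. In the conductor-like model the barrier comes out 0.7 kcal/mol higher in acetonitrile than in toluene. Charges are IAO charges. The labelled atoms are C5, S3 and O6 of the sulfur compound and C2 and C4 of the alkene; at them C5-C2 and O6-C4 form, C5-S3 and C2-C4 drop to single bonds, and S3-O6 is the bond drawn single on both sides. Signs aside, the labelled atoms bear 0.48 e less charge at the transition state than at the reactant end of the path. In every 100 steps computed alike whose labelled atoms bear over 0.10 e less charge, signs aside, at the transition state, acetonitrile in the conductor-like model lowers the barrier in 31, raises it in 33 and leaves it about the same in 36: this step belongs to the 33 with the higher barrier; in SMD acetonitrile raises this step's barrier. Oxidised sulfur needs a larger basis than def2-SVP. With the geometries unchanged, a better level, ωB97M-V/def2-TZVP, gives this step a gas-phase barrier of 24.3 kcal/mol.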